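The forecaster thought first of an acyl group handed from nitrogen to oxygen, and it reasoned that this transfer would be coupled to the collapse of the hydroxyl-bearing carbon into an imine. The reactant is `CC(=O)NC(C)O`, with labels `C[C:7](=O)[NH:5][CH:6](C)[OH:2]`. In it N5 is bonded both to the acyl carbon C7 and to C6, and C6 carries the hydroxyl oxygen O2 and a methyl group. The products are `[H]/[N:5]=[CH:6]/C` and `C[C:7](=O)[OH:2]`. Between the two drawings C7-O2 forms, N5-C7 breaks and C6-O2 breaks, while C6-N5 rises to a double bond. The four reacting atoms O2, C6, N5 and C7 make up a ring of four atoms at the transition state.

On the barrier, the forecaster reasoned that the carbonyl group should let C7 accept the oxygen, and that the lone pair on nitrogen would be recovered in the new double bond. The forecaster held that a four-membered cyclic arrangement would be costly. It reasoned that the delocalisation of the amide would have to be given up, and that a hydroxyl oxygen would be a poor nucleophile when no base is present. The forecaster thought the proton would stay on the oxygen, so that nothing would relieve the build-up of charge. A slow step in the gas phase was therefore expected.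

On the geometry, the forecaster expected the new bond to C7 to be still long, because it thought the oxygen would have to reach across the small ring. The amide bond was expected to be stretched beyond its usual length. The forecaster pictured forming and breaking bonds at about equal stages in a nearly symmetric four-centre arrangement, and it concluded that the transition state would be central.

The geometry of the saddle point comes next, and the calculation gives C7-O2 at 1.77 Å and N5-C7 at 1.75 Å and C6-O2 at 2.00 Å at the transition state. For what follows on the bonds, the charges are IAO charges and the bond orders are of Wiberg's kind, in the IAO basis, at B3LYP-D3(BJ)/def2-SVP on the data set's geometries. At the saddle point the calculation gives a bond order of 0.51 for C7-O2 at the transition state, a bond order of 0.57 for N5-C7 and a bond order of 0.33 for C6-O2. The bond between carbon and nitrogen that remains in the imine shows a bond order of 1.45 for C6-N5. On how far each has come: C7-O2 stands at 47% of its change in bond order, and N5-C7 stands at 51% of its change in bond order. For the third bond, C6-O2 stands at 65% of its change in bond order. Over the set, the three forming and breaking bonds have made 54% of their change in bond order on average, and the calculation gives a synchronicity of 0.90 at the transition state.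

Now the heights, for which a convention is needed: energies are given in electronic energy at B3LYP-D3/TZVP in the gas phase, unless something else is named, and a barrier is counted from the reactant as the data set optimised it on its own. The energies are the RGD1 data set's own, at B3LYP-D3/TZVP; the set assigned the saddle point to this reaction with a trained classifier and reports no path followed from it at a DFT level; bond orders and charges are ours, at B3LYP-D3(BJ)/def2-SVP on the data set's geometries. For the forward step the calculation gives a barrier of 62.3 kcal/mol in electronic energy at B3LYP-D3/TZVP in the gas phase (above the reactant as the data set optimised it on its own). Between the two sides it gives a reaction energy of 19.0 kcal/mol in electronic energy at B3LYP-D3/TZVP in the gas phase (between the molecules of the two sides, each as the data set optimised it on its own). For the back reaction it gives a reverse barrier of 43.3 kcal/mol in electronic energy at B3LYP-D3/TZVP in the gas phase (above the separate products, each as the data set optimised it on its own).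

The verdicts can be taken item by item. On the height of the step, the blind forecast of 44.0 kcal/mol for the barrier in electronic energy at B3LYP-D3/TZVP in the gas phase (above the reactant as the data set optimised it on its own) came out 18.3 kcal/mol too low. On the new bond to the acyl carbon, the blind forecast of 1.95 Å for C7-O2 at the transition state came out 0.18 Å too long. On the amide bond, the forecast of 1.75 Å for N5-C7 came out exactly right, which counts as a hit. On the position of the saddle point, the blind forecast that the transition state would be central holds: this is a central transition state.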